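Here is the problem for the board. We take the rearrangement `C=[CH:9][C@@H:6](O)/[C:5](N)=[N:8]/C>>C=[CH:9][N:8](C)/[C:5](N)=[CH:6]/O`, one molecule on each side. The level is B3LYP-D3/TZVP in the gas phase and the energies are given in electronic energy, unless something else is named; a barrier is counted from the reactant as the data set optimised it on its own. The energies are the RGD1 data set's own, at B3LYP-D3/TZVP; the set assigned the saddle point to this reaction with a trained classifier and reports no path followed from it at a DFT level; bond orders and charges are ours, at B3LYP-D3(BJ)/def2-SVP on the data set's geometries. How high is the barrier, and where does the transition state stand between the two sides?

Let us read the structures. In the reactant, C6 is a carbon that carries a hydroxyl group, a hydrogen, the vinyl carbon C9 and the amidine carbon C5. C5 bears an amino group and is drawn with a double bond to N8, and N8 bears a methyl group. In the product, the vinyl group stands on N8, while C6 keeps its hydroxyl group and is drawn with a double bond to C5. So the vinyl group changes its partner: C6-C9 breaks and C9-N8 forms. Within the three-atom unit, C6-C5 rises to a double bond and C5-N8 drops to a single bond. The reacting atoms C9, C6, C5 and N8 close a ring of four atoms at the saddle point.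

That leaves us with questions. How close is C9 to each of its two partners at the saddle point? The calculation gives lengths of 1.58 Å for C9-N8 and 1.83 Å for C6-C9 at the transition state.

What do these contacts amount to as bonds? For that we need a convention: charges are IAO charges and bond orders are Wiberg bond orders in the IAO basis, at B3LYP-D3(BJ)/def2-SVP on the data set's geometries. The migrating carbon shows a bond order of 0.77 for C9-N8 at the transition state and a bond order of 0.63 for C6-C9. How far has each bond come in its own change? On that, C9-N8 has made 69% of its change in bond order, and C6-C9 has made 37% of its change in bond order. Comparing the two in this one picture, at the transition state, C9-N8 is further along than C6-C9.

What about the backbone that has to swap its double bond? The calculation gives a bond order of 1.08 for C6-C5 at the transition state and a bond order of 1.46 for C5-N8.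

Where, then, does the saddle point stand between the two sides? On the average of the two bonds at C9, the two forming and breaking bonds have made 53% of their change in bond order on average, and the saddle point is central.

Now the energies. How do the two sides compare? The calculation gives a reaction energy of 11.5 kcal/mol in electronic energy at B3LYP-D3/TZVP in the gas phase (between the molecules of the two sides, each as the data set optimised it on its own). How high is the climb to the four-membered ring? It comes out as a barrier of 66.2 kcal/mol in electronic energy at B3LYP-D3/TZVP in the gas phase (above the reactant as the data set optimised it on its own). For the way back, the calculation gives a reverse barrier of 54.7 kcal/mol in electronic energy at B3LYP-D3/TZVP in the gas phase (above the product as the data set optimised it on its own).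

The answer: a barrier of 66.2 kcal/mol in electronic energy at B3LYP-D3/TZVP in the gas phase (above the reactant as the data set optimised it on its own); a central transition state.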